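The bonds to be made and broken are named by the atom labels of the reaction as drawn: `[BH3-:9][NH3+:8].C[C:3](Cc1ccccn1)=[O:5]>>[BH2:9][NH2:8].C[C@H:3](Cc1ccccn1)[OH:5]`. As drawn, from left to right, this step is a transfer of two hydrogens from an amine borane to a carbonyl group. On the left stands the amine borane, in which B9 and N8 are bonded to each other and each carries three hydrogens, H9 among those on B9 and H8 among those on N8. As drawn, B9 bears a formal negative charge and N8 a formal positive charge. Its partner is a ketone: C3 is double-bonded to O5 and bears a methyl group and a methylene group, and the methylene group is attached to the ring carbon next to the nitrogen of a pyridine ring. On the right, H8-O5 and H9-C3 are new bonds, while H8-N8 and B9-H9 are gone. H8 passes from N8 to O5, and H9 passes from B9 to C3. C3-O5 drops to a single bond, which makes the ketone an alcohol with a hydroxyl group at C3. C3 then carries four different groups and is drawn with one defined configuration. The other product is a neutral molecule in which B9 and N8 each carry two hydrogens. All energies are electronic energies in the gas phase; the two levels differ in how the energy is computed, not in the structures: the geometries are those of B3LYP-D3(BJ)/def2-SVP; by reaction energy is meant the difference between the separate, relaxed molecules of the two sides. For this step the calculation gives a reaction energy of -25.0 kcal/mol at M06-2X/def2-TZVP and of -22.9 kcal/mol at ωB97M-V/def2-TZVP, a shift of +2.1 kcal/mol. For this class (296 counted steps), the median shift is +2.3 kcal/mol, with eight of ten between +2.0 kcal/mol and +2.7 kcal/mol; among those counted, this step lies inside that span. With a further step of this class in hand, the estimate of the reaction energy at ωB97M-V/def2-TZVP is the value at M06-2X/def2-TZVP plus 2.3 kcal/mol, with a margin of 0.4 kcal/mol, that span's farthest reach from its median; what the margin covers is the shift's spread among the counted steps, not the error of either level. This step by the rule: -25.0 kcal/mol plus 2.3 kcal/mol comes to -22.7 kcal/mol; the value computed at ωB97M-V/def2-TZVP is -22.9 kcal/mol; the difference, 0.2 kcal/mol, is inside the margin.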